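Bonds to be made and broken in `C/[N:5]=[C:6](\C)[CH-:9][N+:4]#[C:3]c1cccc(F)c1>>C[n:5]1[c:6](C)[cH:9][n:4][c:3]1-c1cccc(F)c1`: C3-N5 forms, and no bond breaks outright. As drawn, from left to right, this step is a ring closure of a C-imidoyl nitrile ylide to an imidazole.

Note to self: the other three changes on my list are changes of order between atoms that stay bonded. C6-N5 is a double bond in the reactant and drops to a single bond in the Kekulé form of the product. C9-C6 is a single bond in the reactant and rises to a double bond in that Kekulé form. C3-N4 is drawn as a triple bond in the reactant and as a double bond in the same Kekulé form.

Now the reactant, atom by atom along its open chain. The chain runs N5, C6, C9, N4, C3, so its two ends are the atoms that have to meet. N5 carries a methyl group and has C6 as its other partner. C6 carries a second methyl group and is joined to C9. C9 bears one hydrogen and the formal negative charge. N4 bears the formal positive charge and has no substituent of its own. C3 carries the meta-fluorophenyl group. The two formal charges cancel, so the molecule is neutral overall.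

What is new in the product is a five-membered ring, closed by C3-N5, and the absence of any formal charge. N5 now stands in the ring with its methyl group still on it, and C3 holds the aryl group between the two ring nitrogens.

On geometries from B3LYP-D3(BJ)/def2-SVP throughout: electronic energies in the gas phase, with barriers from the reactant at its lowest located minimum. This step's barrier is 1.3 kcal/mol at B3LYP-D3(BJ)/def2-SVP and 1.4 kcal/mol at B3LYP-D3(BJ)/def2-TZVP: it moves by +0.1 kcal/mol. Eight of ten of the 42 steps of its class computed alike show a move between -0.1 kcal/mol and +0.7 kcal/mol, with a median of +0.4 kcal/mol: this step lies inside that span. Between B3LYP-D3(BJ)/def2-SVP and B3LYP-D3(BJ)/def2-TZVP the class's median move is small, +0.4 kcal/mol: on a next step of this class computed alike it is the allowance that counts: 0.5 kcal/mol around the barrier at B3LYP-D3(BJ)/def2-SVP with the median added, as in eight of ten or more of these steps. This step's own sum, 1.7 kcal/mol, misses its barrier at B3LYP-D3(BJ)/def2-TZVP by 0.3 kcal/mol: within the allowance; without the median added the miss is 0.1 kcal/mol; this step is itself among the 42 steps counted.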